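We start at the reactant end of the path and put the whole change on the board: `CC[S@@:6](=O)[O:7][CH2:1][C:4]#[C:2]c1ccccc1OC>>CC[S:6](=O)(=[O:7])[C:2](c1ccccc1OC)=[C:4]=[CH2:1]`.

Take the left side atom by atom. S6 carries the ethyl group and a terminal oxygen doubly bonded to it, and it holds O7 by a single bond. O7 is bonded to C1, a methylene carbon, and C1 is joined to C4. C4 and C2 share a triple bond, and C2 bears the benzene ring, which has a methoxy group on the ring carbon next to the point of attachment.

Now the right side. C2 bears the same ring, and it also holds S6. S6 has the ethyl group and two doubly bonded oxygens, one of them O7. C1 is a terminal methylene carbon, double-bonded to C4, and C4 is double-bonded to C2.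

As drawn, from left to right, this step is a [2,3] rearrangement of a propargyl sulfinate to an allenyl sulfone.

Comparing the two drawings, one new bond forms, C2-S6, and one is lost, C1-O7. The drawings differ at O7-S6 as well, which is single on the left and double on the right. C4-C1 is single on the left and double on the right, and C2-C4 is triple on the left and double on the right. The ethyl group, the benzene ring and the methoxy group are drawn alike on both sides. At the transition state, the reacting atoms C1, C4, C2, S6 and O7 form a ring of five atoms.

For the numbers to come, two conventions go up on the board. Here the level is B3LYP-D3(BJ)/def2-SVP in the gas phase, energies are told in electronic energy and a barrier is measured from the minimum at the reactant end of the path, save where something else is named. Likewise, bond orders are Wiberg bond orders in the IAO basis.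

The two bonds to watch are C2-S6 and C1-O7. Once 1% of the stretch of the path in which the bonds change lies behind, the electronic energy at B3LYP-D3(BJ)/def2-SVP in the gas phase has come to 17.9 kcal/mol above the minimum at the reactant end of the path; C2-S6 measures 2.59 Å (bond order 0.05), C1-O7 measures 1.46 Å (0.91).

Where on the path does the transition state lie? The transition state comes at 35% of the stretch of the path in which the bonds change.

And how far have the bond changes come there? Judged by how far the bond changes have come at the transition state, 47% on average (under 40% early, over 60% late), the transition state is central; the per cent of the stretch says where it lies on the way, which is another measure.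

How high does it stand? The calculation gives a barrier of 33.1 kcal/mol at B3LYP-D3(BJ)/def2-SVP in the gas phase, in electronic energy, above the minimum at the reactant end of the path. Beside that figure stands a barrier of 32.0 kcal/mol at ωB97M-V/def2-TZVP//B3LYP-D3(BJ)/def2-SVP in the gas phase, in electronic energy, above the minimum at the reactant end of the path. The path runs in one stage.

We return to C2-S6 and C1-O7 once more. Once 98% of the stretch of the path in which the bonds change lies behind, the electronic energy at B3LYP-D3(BJ)/def2-SVP in the gas phase has come to 10.9 kcal/mol above the minimum at the reactant end of the path; C2-S6 measures 1.91 Å (bond order 0.65), C1-O7 measures 2.79 Å (0.01).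

And what remains? At 98% of that stretch the path is not yet at its end: the energy there lies 11.1 kcal/mol above the minimum at the product end of the path. The step as a whole carries a reaction energy of -0.2 kcal/mol at B3LYP-D3(BJ)/def2-SVP in the gas phase, in electronic energy, between the minima at the two ends of the path. A basis as small as def2-SVP describes oxidised sulfur poorly. B3LYP-D3(BJ)/def2-SVP puts this step's reaction energy too high: on the same geometries ωB97M-V/def2-TZVP gives -12.6 kcal/mol.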